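`C[CH2:4][OH:9].c1cc(C[CH:8]=[O:6])co1`

Two bonds have to be made in this step, H4-C8 and H9-O6, and two have to be broken, H4-C4 and O9-H9, in the reaction `C[CH2:4][OH:9].c1cc(C[CH:8]=[O:6])co1>>C[CH:4]=[O:9].c1cc(C[CH2:8][OH:6])co1`. As drawn, from left to right, this step is an uncatalysed transfer of two hydrogens from an alcohol to a carbonyl group. On the left, `C[CH2:4][OH:9]` carries H4 on C4 and H9 on O9, and C4 and O9 are joined by a single bond. The partner `[O:6]=[CH:8]Cc1ccoc1` holds C8 and O6 in its carbonyl group, with a double bond between them, and C8 is tied through a methylene group to a ring. The ring has five atoms, four carbons and one oxygen, and these atoms carry no label in the reaction. On the right stand `C[CH:4]=[O:9]` and `[OH:6][CH2:8]Cc1ccoc1`. C4-O9 rises to a double bond and C8-O6 drops to a single bond. Each of the two hydrogens thus leaves one molecule for the other: H4 passes from carbon to carbon, H9 from oxygen to oxygen.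

Three matters stay open: the height of the barrier, the place of the transition state, and the spacing of the bond changes along the path. Two conventions apply. By bond order is meant the Wiberg bond order in the IAO basis, by charge the IAO charge. Unless something else is named, an energy here is an electronic energy at B3LYP-D3(BJ)/def2-SVP in the gas phase and a barrier is counted from the complex of the two partners.

The atoms to follow along the path are H4, with its distances to C4 and C8, and H9, with its distances to O9 and O6. At 3% of the stretch of the path in which the bonds change, the electronic energy at B3LYP-D3(BJ)/def2-SVP in the gas phase is 9.1 kcal/mol above the complex of the two partners, with H4-C8 at 1.91 Å (bond order 0.05), H9-O6 at 1.65 Å (0.10), H4-C4 at 1.11 Å (0.89), O9-H9 at 0.97 Å (0.77).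

How high is the barrier between the two ends of the path? The calculation arrives at a 27.8 kcal/mol barrier at B3LYP-D3(BJ)/def2-SVP in the gas phase, in electronic energy, above the complex of the two partners. Beside it stands a 33.0 kcal/mol barrier at ωB97M-V/def2-TZVP//B3LYP-D3(BJ)/def2-SVP in the gas phase, in electronic energy, above the complex of the two partners.

Where does the transition state lie? The transition state is reached at 51% of the stretch of the path in which the bonds change. And how far have the four bonds H4-C8, H9-O6, H4-C4 and O9-H9 come at that point? At the transition state, H4-C8, H9-O6, H4-C4 and O9-H9 are about equally far along. Judged by how far the bond changes have come at the transition state, 50% on average (under 40% early, over 60% late), the transition state is central; the per cent of the stretch says where it lies on the way, which is another measure.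

Do the two bonds that the alcohol gives up, H4-C4 and O9-H9, change together or one after the other? Along the path H4-C4 and O9-H9 change together. Along the path the bonds change in one stage.

One more point of the path belongs here, with H4 and H9 again the atoms to follow and C4, C8, O9 and O6 the atoms to read them against. At 98% of the stretch of the path in which the bonds change, the electronic energy at B3LYP-D3(BJ)/def2-SVP in the gas phase is 8.2 kcal/mol above the complex of the two partners, with H4-C8 at 1.11 Å (bond order 0.89), H9-O6 at 0.98 Å (0.76), H4-C4 at 1.92 Å (0.05), O9-H9 at 1.63 Å (0.11). The path goes on beyond the point at 98% of that stretch: the energy there is still 9.9 kcal/mol above the minimum at the product end of the path. The calculation gives a reaction energy of -1.7 kcal/mol at B3LYP-D3(BJ)/def2-SVP in the gas phase, in electronic energy, between the minima at the two ends of the path.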